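What happens, bond by bond, in `N[C:2](N)=[CH2:3].C[N:9](C)[CH3:6]>>C[N:9](C)[CH2:3][C:2](N)(N)[CH3:6]`?

Let us start with what is drawn. In `[CH2:3]=[C:2](N)N` the carbon C2 carries two amino groups and is double-bonded to C3, a methylene end. In `C[N:9](C)[CH3:6]` the nitrogen N9 carries three methyl groups, and one of them is C6. Compare the two sides: C6-N9 breaks, C6-C2 and N9-C3 form, and C2-C3 drops to a single bond. The reacting atoms form a ring of four atoms at the transition state.

The forecaster reasoned that the two amino groups on C2 would oppose the charge flow that this step needs. The forecaster thought that a methyl group could stabilise neither a positive nor a negative centre at its own carbon. The forecaster expected C6-N9 to change before C6-C2. It reasoned that the methyl group would drift toward C2 while C6-N9 stretched. The forecaster expected a central transition state, with bond orders roughly half transferred there. It expected a path in a single stage, with no intermediate.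

Now we can follow the path itself, and two conventions come next. Barriers are counted from the complex of the two partners; unless something else is named they are given in electronic energy, in the gas phase, at B3LYP-D3(BJ)/def2-SVP. Charges are IAO charges and bond orders are Wiberg bond orders in the IAO basis.

Keep your eye on C6, N9, C2 and C3. In the calculation, 2% into the stretch of the path in which the bonds change, the electronic energy at B3LYP-D3(BJ)/def2-SVP in the gas phase stands at 40.3 kcal/mol above the complex of the two partners; C6-C2 is 2.80 Å long (bond order 0.00), N9-C3 is 2.12 Å long (0.15), C6-N9 is 1.44 Å long (1.01).

Do the bonds change together or one after the other? Along the path N9-C3 changes before C6-C2, and along the path N9-C3 changes before C6-N9. As for C6-N9 and C6-C2, the blind forecast that C6-N9 would change before C6-C2 along the path has the numbers leaning in its favour: they put C6-N9 ahead, though not by enough on every measure for a firm call.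

And the path as a whole? The forecast that the path would run in one stage holds: the path has a single stage.

Now go on to C6 and its two neighbours, N9 and C2. On the computed path, 51% into the stretch of the path in which the bonds change, the electronic energy at B3LYP-D3(BJ)/def2-SVP in the gas phase stands at 91.6 kcal/mol above the complex of the two partners; C6-C2 is 2.43 Å long (bond order 0.24), N9-C3 is 1.55 Å long (0.83), C6-N9 is 1.81 Å long (0.67). The point at 51% of that stretch is not the path's end: its energy stands 99.7 kcal/mol above the minimum at the product end of the path. The calculation gives a reaction energy in electronic energy between the minima at the two ends of the path at B3LYP-D3(BJ)/def2-SVP in the gas phase that comes to -8.1 kcal/mol.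

Where does the transition state lie? The transition state comes at 57% of the stretch of the path in which the bonds change. The blind forecast that the transition state would be central holds: judged by how far the bond changes have come at the transition state, 57% on average (under 40% early, over 60% late), the transition state is central; the per cent of the stretch says where it lies on the way, which is another measure.

How high is the climb? It comes out as a barrier in electronic energy above the complex of the two partners at ωB97M-V/def2-TZVP//B3LYP-D3(BJ)/def2-SVP in the gas phase that comes to 95.9 kcal/mol. Beside it stands a barrier in electronic energy above the complex of the two partners at B3LYP-D3(BJ)/def2-SVP in the gas phase that comes to 93.2 kcal/mol. The blind forecast of 60.0 kcal/mol for the barrier in electronic energy above the complex of the two partners at B3LYP-D3(BJ)/def2-SVP in the gas phase was 33.2 kcal/mol too low.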